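The bonds to make and break are named by the labels in `C[C:5]#[CH:3].Clc1cccc([S:2][OH:4])c1>>C/[CH:5]=[CH:3]/[S@:2](c1cccc(Cl)c1)=[O:4]`: C5-H4 and C3-S2 form, O4-H4 breaks. As drawn, from left to right, this step is a syn addition of a sulfenic acid to an alkyne over five centres, giving the vinyl sulfoxide. The left side holds two molecules. The alkyne is propyne, `[CH:3]#[C:5]C`, with C3 as its end carbon and C5 as its inner carbon. The other molecule is the sulfenic acid `[OH:4][S:2]c1cccc(Cl)c1`: S2 is bonded to O4 and to a benzene ring with a chlorine meta to it, and O4 carries H4. The right side holds one molecule, the vinyl sulfoxide `C/[CH:5]=[CH:3]/[S@@:2](=[O:4])c1cccc(Cl)c1`. The new C3-S2 bond joins the sulfur to the end carbon of the alkyne, the carbon that bears a hydrogen. The new C5-H4 bond puts the hydrogen of the acid on the inner carbon, the one that bears the methyl group. C5-C3 drops to a double bond from the triple bond of the alkyne. The sulfur-oxygen link, single in the acid, is drawn double in the sulfoxide, and S2 is drawn as a stereocentre. Across C5-C3 the methyl group and S2 are drawn on opposite sides, with H4 and S2 on the same side. Both reaction energies are taken between the separate, relaxed molecules of the two sides, the reactant side's energy being taken off the product side's; everything here is at B3LYP-D3(BJ)/def2-SVP in the gas phase, the geometries and harmonic frequencies too; the class is one in which two molecules become one. This step's reaction energy is -22.9 kcal/mol in electronic energy and -20.0 kcal/mol with zero-point energy: a correction of +2.9 kcal/mol. The correction is a change in zero-point energy, the energy that every vibration keeps even at absolute zero: one molecule made from two has more vibrations than the two had together. Taking every class together, over 22,029 computed steps in which two molecules become one, none larger than 28 non-hydrogen atoms, the corrections have their median at +4.5 kcal/mol; +3.4 kcal/mol to +5.6 kcal/mol holds four in five; so a step of no known class is estimated by its electronic reaction energy plus 4.5 kcal/mol, with 1.1 kcal/mol as the margin. That margin comes from the classes counted, most of them cycloadditions, and holds less often outside them. In this class by itself 289 steps are counted: a median correction of +2.9 kcal/mol, with four in five from +2.7 kcal/mol to +3.1 kcal/mol; this step's own correction lies inside that range. The finer rule puts the reaction energy with zero-point energy of a further step of the class at its electronic reaction energy plus 2.9 kcal/mol, margin 0.2 kcal/mol (how far that range reaches from its median); both margins are on the correction between the two kinds of energy, neither on the level's own error. For this step the count of molecules alone leads to -18.4 kcal/mol, the calculation to -20.0 kcal/mol: a gap of 1.6 kcal/mol, outside the count's margin of 1.1 kcal/mol. With the class's median, -22.9 kcal/mol plus 2.9 kcal/mol, the estimate for this step, -20.0 kcal/mol, meets the computed value to the tenth; here the class's rule comes nearer.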